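Which bonds have to be broken and made in `COC(=O)[C:3]1=[C:2](C=O)[CH2:1][N:9]=[N:8][CH2:7]1>>COC(=O)[C:3]([C:2](C=O)=[CH2:1])=[CH2:7].[N:9]#[N:8]`?

The step drawn here, read from left to right, is a retro-Diels-Alder loss of dinitrogen from a 3,6-dihydropyridazine to a diene.

C1-N9 and C7-N8 are the two bonds that break, and no pair of atoms that stand apart in the reactant becomes bonded. The other changes lie on bonds already present: C1-C2 rises to a double bond, C3-C7 rises to a double bond, and C2-C3 drops to a single bond. N8-N9, drawn double in the reactant, is drawn triple in the dinitrogen that leaves.

What is the reactant? It is a six-membered ring, read round as C3, C2, C1, N9, N8, C7.

What sits at the reacting atoms? C3 carries a methyl ester group and C2 a formyl group. C1 and C7 are methylene carbons, each bonded to one ring nitrogen.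

What remains beside the dinitrogen? An open chain of four carbons remains, running C1, C2, C3, C7, with a methylene end at C1 and another at C7.

A solvent model enters by single points alone, on the geometries optimised in the gas phase; the zero of every barrier is the reactant at its lowest located minimum; the barriers told here are electronic energies, all at B3LYP-D3(BJ)/def2-SVP.

In a conductor-like polarizable continuum model of acetonitrile this step's barrier is 13.9 kcal/mol; in the SMD (solvation model based on density) continuum model of acetonitrile it is 14.4 kcal/mol; that makes a shift of +0.5 kcal/mol.

Taking the 345 counted steps of the class together, the same change of model shifts the barrier by +0.7 kcal/mol in the median, and by +0.5 kcal/mol to +0.9 kcal/mol in eight of ten; this step belongs to those counted and lies at the lower edge of that span.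

Should a further step of the class come up, to get the barrier in the SMD model of acetonitrile, add 0.7 kcal/mol to the one in the conductor-like model of acetonitrile, plus or minus 0.2 kcal/mol, the farthest that the span runs from its median; the margin takes up the spread of the shift: how near a continuum model comes to a real solvent is another matter.

Carried out on this step, the rule gives 13.9 kcal/mol plus 0.7 kcal/mol, that is 14.6 kcal/mol; computed in the SMD model of acetonitrile, the barrier is 14.4 kcal/mol; the two lie 0.2 kcal/mol apart, inside the margin; the barrier in the conductor-like model of acetonitrile, left as it is, lies 0.5 kcal/mol from the value computed in the SMD model of acetonitrile.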